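I start with the drawing. `CC[C@@:6]1(F)[CH:1]=[CH:3][C:8]1=O` is a four-membered ring. C6 carries an ethyl group and a fluorine atom. C8 is the carbonyl carbon, and it is bonded directly to C6. C1 and C3 are the two ring CH carbons, joined by the ring double bond, with C1 next to C6 and C3 next to C8. The second drawing, `CC[C@:6]1(F)[CH:1]=[CH:3][C:8]1=O`, has the opposite configuration at C6. Everything else on it is identical. The two drawings are mirror images, and either enantiomer can take either of the two paths below.

Now the bonds. C8-C6 breaks, and the ring opens. C8-C3 rises to a double bond, and with the carbonyl oxygen still on C8, that end becomes a ketene. C1-C6 rises to a double bond. C3-C1 drops to a single bond. Both paths make these same changes, as the full scheme shows: `CC[C@@:6]1(F)[CH:1]=[CH:3][C:8]1=O>>CC/[C:6](F)=[CH:1]/[CH:3]=[C:8]=O`.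

So what separates the two paths? Only the arrangement at the new double bond. The Z-alkene path ends in `CC/[C:6](F)=[CH:1]/[CH:3]=[C:8]=O`, with the fluorine cis to C3 and the ethyl group trans to it. The E-alkene path ends in `CC/[C:6](F)=[CH:1]\[CH:3]=[C:8]=O`, with the fluorine trans to C3 and the ethyl group cis to it. That much I can read off. The rest of this paragraph is the forecaster's reasoning, made from the structures alone.

The forecaster reasoned that the paths would differ only in the sense of rotation at C6. It reasoned that the group rotating outward would end up trans to the ketene chain. Fluorine would then rotate outward on the E-alkene path, and ethyl would rotate outward on the Z-alkene path. The forecaster argued that fluorine would strongly prefer outward rotation. It thought that an inward fluorine would push lone-pair density into the occupied region of the breaking bond. It judged that ethyl would have only a weak outward preference. The forecaster expected that the E-alkene path would have the lower barrier. It reasoned that the Z-alkene path would bear the penalty of an inward fluorine, with slight relief from an outward ethyl, and it put a figure on the gap.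

Now I fix the convention for the numbers: barriers are counted from the reactant at its lowest located minimum; unless something else is named they are given in electronic energy, in the gas phase, at ωB97M-V/def2-TZVP//B3LYP-D3(BJ)/def2-SVP. The blind forecast that the E-alkene path would have the lower barrier holds: the barrier in electronic energy above the reactant at its lowest located minimum at ωB97M-V/def2-TZVP//B3LYP-D3(BJ)/def2-SVP in the gas phase on the Z-alkene path, 37.5 kcal/mol, is higher than that on the E-alkene path, 28.7 kcal/mol. On the size of the separation: the blind forecast of 10.0 kcal/mol for the gap by which the E-alkene path would lie below the other, both barriers taken in electronic energy above the reactant at its lowest located minimum at ωB97M-V/def2-TZVP//B3LYP-D3(BJ)/def2-SVP in the gas phase, came out 1.2 kcal/mol too large, which counts as a hit.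

I set the two barriers side by side in the calculation: the barrier in electronic energy above the reactant at its lowest located minimum at ωB97M-V/def2-TZVP//B3LYP-D3(BJ)/def2-SVP in the gas phase of the Z-alkene path lies 8.8 kcal/mol above that of the E-alkene path. The E-alkene path is favoured over the Z-alkene path, of the paths computed.

Next I ask where the saddle point sits between reactant and product. The transition state is central in both paths. By bond order is meant the Wiberg bond order in the IAO basis, by charge the IAO charge, at B3LYP-D3(BJ)/def2-SVP. I look at the breaking bond and its two carbons. The two paths are about the same in the C8-C6 distance, the charge on C8 and the charge on C6, all at the transition state.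

Now the overall step, as computed: the reaction energy in electronic energy between the separate, relaxed molecules of the two sides at ωB97M-V/def2-TZVP//B3LYP-D3(BJ)/def2-SVP in the gas phase on the Z-alkene path, -5.0 kcal/mol, is lower than that on the E-alkene path, -2.9 kcal/mol. One check remains in the calculation: the barrier in electronic energy above the reactant at its lowest located minimum at B3LYP-D3(BJ)/def2-SVP in the gas phase on the Z-alkene path, 33.7 kcal/mol, is higher than that on the E-alkene path, 25.1 kcal/mol.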